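Which groups sit on the reacting atoms of `CO[C:6](=[CH2:3])[O:1][CH2:4]/[CH:5]=[CH:7]/CC#N`? C6 carries a methoxy group, is double-bonded to the methylene end C3 and is joined to O1. O1 is bonded to the methylene C4, and C4 is bonded to C5. The double bond between C5 and C7 is drawn trans. C7 bears a cyanomethyl group, and the cyano group of that side chain stands outside the reacting atoms.

What must change to turn this chain into the product? C3-C7 forms and O1-C4 breaks. In the same step, C6-O1 rises to a double bond and C4-C5 rises to a double bond, while C3-C6 drops to a single bond and C5-C7 drops to a single bond. The product is `[CH2:4]=[CH:5][C@@H:7](CC#N)[CH2:3][C:6](=[O:1])OC`. Its stereocentre C7 carries the cyanomethyl group, a vinyl group made of C5 and C4, and the methylene C3, which links it to the ester carbon C6.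

Where is the fork, when the bonds are the same on both sides of it? It lies in the shape. In both paths the reacting atoms form a ring of six atoms at the transition state, running C3, C6, O1, C4, C5, C7. One path goes through a chair and the other through a boat. Written out with its labels, the reaction on each of them is `CO[C:6](=[CH2:3])[O:1][CH2:4]/[CH:5]=[CH:7]/CC#N>>CO[C:6]([CH2:3][C@H:7](CC#N)[CH:5]=[CH2:4])=[O:1]`.

What would one expect of the two shapes from the structures? The forecaster reasoned that all six atoms would stagger in the chair. It expected that the two partial bonds would be well aligned there. The forecaster thought that the trans double bond would let the cyanomethyl group on C7 take a pseudoequatorial site. It judged that the methoxy group on C6 would create no special conflict either way. The boat was expected to bring C6 and C5 into an eclipsed relationship. It was also expected to force the methoxy group and the hydrogen on C5 toward one another across the ring. The forecaster argued that an open chain would have nothing to tie its two ends into a boat. The forecaster judged that the remote cyano group would not discriminate between the two shapes. The forecaster expected that the chair transition state would lie clearly below the boat, and it guessed a size for that gap.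

Energies are given in electronic energy at ωB97M-V/def2-TZVP//B3LYP-D3(BJ)/def2-SVP in the gas phase, unless something else is named, and a barrier is counted from the reactant at its lowest located minimum. Now the two barriers. The blind forecast that the chair path would have the lower barrier holds: the barrier in electronic energy above the reactant at its lowest located minimum at ωB97M-V/def2-TZVP//B3LYP-D3(BJ)/def2-SVP in the gas phase on the chair path, 26.4 kcal/mol, is lower than that on the boat path, 28.6 kcal/mol. On the size of the gap, the blind forecast of 4.0 kcal/mol for the gap by which the chair path would lie below the other, both barriers taken in electronic energy above the reactant at its lowest located minimum at ωB97M-V/def2-TZVP//B3LYP-D3(BJ)/def2-SVP in the gas phase, came out 1.8 kcal/mol too large, which counts as a hit. In the calculation, the chair path is favoured over the boat path, of the paths computed, and the barrier in electronic energy above the reactant at its lowest located minimum at ωB97M-V/def2-TZVP//B3LYP-D3(BJ)/def2-SVP in the gas phase of the boat path lies 2.2 kcal/mol above that of the chair path.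

Where on the path do the two transition states stand? By bond order is meant the Wiberg bond order in the IAO basis, at B3LYP-D3(BJ)/def2-SVP. The transition state is early in both paths.

Which of the two bonds C3-C7 and O1-C4 has come further at each saddle point? O1-C4 is further along than C3-C7 at the chair transition state, and at the boat transition state, O1-C4 is further along than C3-C7.

Do the two shapes differ in how much of the bond change has been made? The two paths are about the same in the mean share of their change in bond order that the two forming and breaking bonds have made, the share of its change in bond order that C3-C7 has made and the share of its change in bond order that O1-C4 has made, all at the transition state.

And the balance between the two bonds? The synchronicity at the chair transition state, 0.73, is larger than that at the boat transition state, 0.64.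

What of the overall energy change? Both paths join the same reactant to the same product. The reaction energy in electronic energy between the separate, relaxed molecules of the two sides at ωB97M-V/def2-TZVP//B3LYP-D3(BJ)/def2-SVP in the gas phase on the chair path, -36.7 kcal/mol, and that on the boat path, -36.7 kcal/mol, are about the same.

One last question concerns the two barriers at the level of the geometries. The barrier in electronic energy above the reactant at its lowest located minimum at B3LYP-D3(BJ)/def2-SVP in the gas phase on the boat path, 23.3 kcal/mol, is higher than that on the chair path, 21.6 kcal/mol.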